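Student: How do I judge the barrier of this shift, and where its saddle point sits between the two sides, when all I have is the drawing?

Here is the problem as it is set. Consider the step `N#C[CH-:3][NH2+:1][CH2:9]O>>N#C[C@@H:3]([NH2:1])[CH2:9]O`. On the convention of the answer: barriers are counted from the reactant as the data set optimised it; unless something else is named they are given in electronic energy, in the gas phase, at ωB97X-D3/def2-TZVP. The energies at ωB97X-D3/def2-TZVP are those of the data set of Grambow, Pattanaik and Green; the set checked that the motion of the imaginary mode fits the bonds that change and reports no path followed down from the saddle point; bond orders, charges and any energy named at B3LYP-D3(BJ)/def2-SVP are ours, on the data set's geometries. The data set lists this step in the opposite direction: the side told here as the reactant is the one that it lists as the product, and the barrier told here is counted from the data set's own energies of the saddle point and of that side. Wanted are the barrier of the step and the kind of transition state, placed between reactant and product.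

Begin with what the drawing shows. In the reactant `N#C[CH-:3][NH2+:1][CH2:9]O`, C3 carries a formal negative charge and a cyano group, and it is bonded to N1, which carries a formal positive charge. N1 in turn holds C9, the carbon of the hydroxymethyl group. In the product `N#C[C@@H:3]([NH2:1])[CH2:9]O` there are no formal charges, N1 is a plain amino group on C3, and C9 is bonded to C3. Two bonds change: N1-C9 breaks and C3-C9 forms. C3 and N1 are bonded on both sides, so the three reacting atoms make a ring of three at the saddle point.

Now the height. The forecaster reasoned that the cyano group spreads the negative charge of C3, and it reasoned that this steadies the reactant and should add to the barrier. The forecaster thought that the oxygen on C9 could feed electrons to C9 as its bond to nitrogen weakens, which would ease the shift. It expected a shift between neighbouring atoms to be costly as a single event, even with a product of greater stability. The calculation gives a 50.2 kcal/mol barrier in electronic energy at ωB97X-D3/def2-TZVP in the gas phase (above the reactant as the data set optimised it). On the height: the blind forecast of 27.0 kcal/mol for the barrier in electronic energy at ωB97X-D3/def2-TZVP in the gas phase (above the reactant as the data set optimised it) came out 23.2 kcal/mol too low.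

The two sides themselves come next. The calculation gives a reaction energy of -50.0 kcal/mol in electronic energy at ωB97X-D3/def2-TZVP in the gas phase (between the two sides as the data set optimised them). For the back reaction it gives a reverse barrier in electronic energy at ωB97X-D3/def2-TZVP in the gas phase (above the product as the data set optimised it) that comes to 100.2 kcal/mol.

Then the geometry. The forecaster reasoned that a neutral product should lie below the charged reactant, so it expected a saddle point near the reactant side. It expected the breaking bond to be stretched only in part and the forming contact to be long, with C9 closer to the nitrogen. For reference, the calculation gives N1-C9 measuring 1.49 Å in the reactant as the data set optimised it, and it gives C3-C9 measuring 1.53 Å in the product as the data set optimised it. The saddle point shows 1.99 Å for N1-C9 and 2.18 Å for C3-C9 at the transition state. On the breaking bond: the forecast of 1.95 Å for N1-C9 came out 0.04 Å too short, which counts as a hit. On the forming bond: the forecast of 2.20 Å for C3-C9 came out 0.02 Å too long, which counts as a hit. The structure has a single imaginary frequency of 813i cm-1.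

Distances are one measure; the bond orders are the other. A word on what they mean: the bond orders are of Wiberg's kind, in the IAO basis and the charges are IAO charges, at B3LYP-D3(BJ)/def2-SVP on the data set's geometries. The calculation gives a bond order of 0.35 for N1-C9 at the transition state and a bond order of 0.35 for C3-C9. On how far each has come: N1-C9 has made 62% of its change in bond order, and C3-C9 has made 35% of its change in bond order. On the pair: at the transition state, C3-C9 is less advanced than N1-C9. On the average: the two forming and breaking bonds have made 49% of their change in bond order on average at the transition state. On the kind of saddle point: this is a central transition state. By the bond orders, it lies further from the reactant side than the forecaster expected.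

Last, what do the charges say of the three atoms? In the reactant the calculation gives a charge of -0.48 e on C3 in the reactant as the data set optimised it, a charge of 0.06 e on C9 and a charge of -0.17 e on N1. At the transition state it gives a charge of -0.35 e on C3 at the transition state, a charge of 0.10 e on C9 and a charge of -0.42 e on N1.

Answer: a barrier of 50.2 kcal/mol in electronic energy at ωB97X-D3/def2-TZVP in the gas phase (above the reactant as the data set optimised it); a central transition state.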